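The question: for the step `CCOC(=O)[C:3]1=[CH:6][CH:2]=[CH:7][C:5](C)(C)[S:1]1>>CCOC(=O)[C:3](/[CH:6]=[CH:2]\[CH:7]=[C:5](C)C)=[S:1]`, how high is the barrier, and how far does that number differ from one level of theory to another?

The ring on the left has six members, one of them sulfur. In it, S1 stands between two carbons. C3 carries the ethyl ester group and is double-bonded to C6, while C5 is saturated, carries two methyl groups and is joined to C7. On the right the ring is gone, and sulfur is bonded to the ester-bearing carbon alone. S1-C5 breaks. S1-C3 rises to a double bond, C5-C7 rises to a double bond and C2-C6 rises to a double bond, while C7-C2 drops to a single bond and C6-C3 drops to a single bond.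

The step drawn here, read from left to right, is a six-electron ring opening of a 2H-thiopyran, in which the bond from sulfur to the saturated ring carbon breaks, to an open-chain thiocarbonyl compound with a cis middle double bond.

The saddle point of this step and the minima on both sides were optimised at B3LYP-D3(BJ)/def2-SVP in gas phase, and each further level is a single point on those structures. Three things are open. What does each further level do to the barrier? How high is the barrier at each level? What is the reaction energy at each?

Barriers are counted from the reactant at its lowest located minimum; unless something else is named they are given in electronic energy, in the gas phase, at B3LYP-D3(BJ)/def2-SVP.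

Start with the shifts, one functional after the other. Keeping the functional of the geometry and changing the basis set, with B3LYP-D3(BJ)/def2-SVP as the reference, B3LYP-D3(BJ)/def2-TZVP//B3LYP-D3(BJ)/def2-SVP moves the barrier, counted from the reactant at its lowest located minimum, by no more than 0.3 kcal/mol, which counts as about the same, in electronic energy in the gas phase. On the other functional, with B3LYP-D3(BJ)/def2-SVP as the reference, M06-2X/6-311+G(d,p)//B3LYP-D3(BJ)/def2-SVP gives a barrier, counted from the reactant at its lowest located minimum, that is 5.4 kcal/mol higher, in electronic energy in the gas phase. With the second basis set on that functional, with B3LYP-D3(BJ)/def2-SVP as the reference, M06-2X/6-31G(d)//B3LYP-D3(BJ)/def2-SVP gives a barrier, counted from the reactant at its lowest located minimum, that is 6.0 kcal/mol higher, in electronic energy in the gas phase.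

Now the barriers themselves, in the same order of levels. The geometry's own level assigns the ring opening a 26.5 kcal/mol barrier at B3LYP-D3(BJ)/def2-SVP in the gas phase, in electronic energy, above the reactant at its lowest located minimum. The single point with the other basis set yields a 26.8 kcal/mol barrier at B3LYP-D3(BJ)/def2-TZVP//B3LYP-D3(BJ)/def2-SVP in the gas phase, in electronic energy, above the reactant at its lowest located minimum. For the other functional the calculation arrives at a 31.9 kcal/mol barrier at M06-2X/6-311+G(d,p)//B3LYP-D3(BJ)/def2-SVP in the gas phase, in electronic energy, above the reactant at its lowest located minimum. Its second basis set yields a 32.5 kcal/mol barrier at M06-2X/6-31G(d)//B3LYP-D3(BJ)/def2-SVP in the gas phase, in electronic energy, above the reactant at its lowest located minimum.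

The last question concerns the two ends of the path, the sulfur ring and the open chain with its carbon-sulfur double bond. The geometry's own level returns a reaction energy of 16.7 kcal/mol at B3LYP-D3(BJ)/def2-SVP in the gas phase, in electronic energy, between the reactant and the product, each at its lowest located minimum. The single point with the other basis set returns a reaction energy of 16.8 kcal/mol at B3LYP-D3(BJ)/def2-TZVP//B3LYP-D3(BJ)/def2-SVP in the gas phase, in electronic energy, between the reactant and the product, each at its lowest located minimum. On the other functional the calculation arrives at a reaction energy of 22.0 kcal/mol at M06-2X/6-311+G(d,p)//B3LYP-D3(BJ)/def2-SVP in the gas phase, in electronic energy, between the reactant and the product, each at its lowest located minimum. Its second basis set returns a reaction energy of 21.7 kcal/mol at M06-2X/6-31G(d)//B3LYP-D3(BJ)/def2-SVP in the gas phase, in electronic energy, between the reactant and the product, each at its lowest located minimum.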